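How high is the barrier in this ring, and what shape waits on the far side of it? Here is the drawing: `O=C1CCCN1CCCN[C:1](=O)[C@@H:3]1[CH2:2][C@@H:8]([OH:9])[C@H:7]([NH2:4])[CH2:6][C@@H:11]1[NH2:10]`. The moving part is the carbon ring C7-C6-C11-C3-C2-C8. The motion is a cyclohexane ring passing out of its chair. Read the ring first, then its arm: amines sit on C7 and C11, a hydroxyl sits on C8, and C3 carries an amide through C1. The amide nitrogen leads along a chain of methylene groups to the nitrogen of a lactam ring. The source of both geometries and energies is a neural network potential named OrbMol v2. Start from the ring as drawn. N4 on C7 is axial, N10 on C11 is axial, C1 on C3 is equatorial and O9 on C8 is axial in the starting chair. The forecast below was written from the drawing and the motion alone, before any energy was in hand.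

The forecaster found the starting chair unusually crowded for a ring with an equatorial carbon arm: N4 and N10 stood axial on one face across C6 and flanked the axial hydrogen on C2, while O9 sat axial on the opposite face, trans-diaxial to N4 and unable to hydrogen bond with it. Against a plain cyclohexane, the forecaster judged that this crowding trimmed both the barrier and the end point, as twisting splayed N4 and N10 apart and released strain already present at the start. The gas phase limited that relief, the forecaster reasoned: the two axial amines could share a weak hydrogen bond in the chair, the amide hydrogen on the C1 arm could reach N10, and some of these contacts had to stretch on the way up. In the twist-boat, the forecaster saw the O9-C8-C7-N4 dihedral closing from anti towards gauche, letting the hydroxyl hydrogen donate to N4 and pull the end point down. The lactam chain was taken to follow along with little direct effect. The forecaster committed to a barrier somewhat under the plain ring's and a twist-boat only a little above the start.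

Here is what the calculation found, point by point. The potential stands in for ωB97M-V with def2-TZVPD. The ring begins as a chair and ends as a twist-boat. The ring's puckering amplitude is 0.56 Å in the chair, 0.56 Å at the saddle and 0.76 Å in the twist-boat. The group joined through C8-O9 turns as well. Gas-phase electronic energy is meant, counted from the first minimum, unless noted. The path crosses a saddle point 11.8 kcal/mol above the start in electronic energy, and the ring pays a barrier of 11.7 kcal/mol in free energy at 298 K, Grimme's treatment of low modes. The barrier comes from a single starting conformer. The forecast of 8.8 kcal/mol for the barrier in electronic energy turned out 3.0 kcal/mol too low. The end lies 4.9 kcal/mol above the start in electronic energy. In free energy at 298 K, the end minus the start is 4.1 kcal/mol. That leaves 6.9 kcal/mol in electronic energy for the reverse step. On the end minus the start in electronic energy the forecaster said 3.2 kcal/mol, which is 1.7 kcal/mol too low. Keep this ring's lesson at hand for the next design. A chair with an axial group need not be the lower of the ring's two chairs. Other ways out of this chair, and the other chair, were not computed.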